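`C/[CH:5]=[C:8](N)\[C:3](O)=[CH:6]\O`

Both members hold the same chain of four reacting carbons, C5, C8, C3 and C6, as drawn in `C/[CH:5]=[C:8](N)\[C:3](O)=[CH:6]\O` and `C/[CH:5]=[C:8](N)\[C:3](O)=[C:6](/N)O`. C5 bears a methyl group and a hydrogen, C8 an amino group, C3 a hydroxyl group, and C6 a hydroxyl group. The remaining place on C6 holds a hydrogen in one member and a second amino group in the other.

What has to happen? The two ends of the chain join. C6-C5 forms, and a ring of four atoms closes, giving `C[CH:5]1[C:8](N)=[C:3](O)[CH:6]1O` and `C[C@H:5]1[C:8](N)=[C:3](O)[C@@:6]1(N)O`. C3-C6 drops to a single bond, C8-C5 drops to a single bond, and C3-C8 rises to a double bond. The varied group therefore sits directly on an atom that takes up the new bond.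

What would one expect from the structures alone? The forecaster reasoned that a lone pair on the chain's end feeds into the open conjugated system. It reasoned that this support would disappear as C6 turns into a tetrahedral ring carbon. The forecaster argued that the amino member would give up a greater amount of it on the way up. The hydrogen member was therefore expected to close with the smaller climb, by a clear margin.

How high are the two climbs? For the energies, what follows is electronic energy at ωB97M-V/def2-TZVP on geometries from B3LYP-D3(BJ)/def2-SVP in the gas phase wherever nothing else is named, with each barrier counted from the minimum at the reactant end of the path. The calculation finds that the barrier in electronic energy above the minimum at the reactant end of the path at ωB97M-V/def2-TZVP//B3LYP-D3(BJ)/def2-SVP in the gas phase of the amino member lies 4.9 kcal/mol above that of the hydrogen member. On the order of the two, the blind forecast that the hydrogen member would have the lower barrier holds: the barrier in electronic energy above the minimum at the reactant end of the path at ωB97M-V/def2-TZVP//B3LYP-D3(BJ)/def2-SVP in the gas phase for the amino member, 43.4 kcal/mol, is higher than that for the hydrogen member, 38.5 kcal/mol. On the size of the difference, the blind forecast of 3.0 kcal/mol for the gap by which the hydrogen member would lie below the other, both barriers taken in electronic energy above the minimum at the reactant end of the path at ωB97M-V/def2-TZVP//B3LYP-D3(BJ)/def2-SVP in the gas phase, came out 1.9 kcal/mol too small, which counts as a hit.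

Where does each step end? The calculation finds that the reaction energy in electronic energy between the minima at the two ends of the path at ωB97M-V/def2-TZVP//B3LYP-D3(BJ)/def2-SVP in the gas phase for the hydrogen member, 8.9 kcal/mol, is lower than that for the amino member, 12.0 kcal/mol.

Next comes the transition state of each member, and the calculation has it that the transition state is central in both members. The new bond is the one to ask about at the changed carbon. By the calculated geometries, C6-C5 at the transition state of the amino member, 2.28 Å, is longer than that bond at the transition state of the hydrogen member, 2.19 Å.

How is charge spread over the two ends that join? Here the charges are IAO charges and the bond orders are of Wiberg's kind, in the IAO basis, at B3LYP-D3(BJ)/def2-SVP. At the carbon that bears the varied group, the calculation gives that the charge on C6 at the transition state of the amino member, 0.32 e, is more positive than that at the transition state of the hydrogen member, 0.07 e. At the methyl-bearing end, it gives that the charge on C5 at the transition state of the amino member, -0.26 e, is more negative than that at the transition state of the hydrogen member, -0.19 e.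

Which charge on C5 goes with the lower barrier in this pair?

In this pair the lower barrier in electronic energy above the minimum at the reactant end of the path at ωB97M-V/def2-TZVP//B3LYP-D3(BJ)/def2-SVP in the gas phase goes with the less negative charge on C5 at the transition state.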